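The bonds that form and break are read from the step itself: `[Ru:6]<-1(=[CH:3]C)(<-[CH2:4]=[CH:5]1Cc1c(nc(Nc2ccc3CCCc3c2)nc1O)O)(<-[C]1N(c2c(C)cccc2C)C=CN1c1c(cccc1C)C)([Cl:2])[Cl:1]>>[Ru:6]1(<-[C]2N(C=CN2c2c(cccc2C)C)c2c(cccc2C)C)([Cl:1])([C@@H:5](Cc2c(O)nc(nc2O)Nc2ccc3c(c2)CCC3)[CH2:4][C@@H:3]1C)[Cl:2]`. In the drawing C3-C4 forms; the side-on hold of the alkene gives way to a bond from C5 to Ru6. What happens here is a cycloaddition of a bound alkene to a ruthenium-carbon double bond. The ligands on Ru6 at the start include a dixylyl imidazolylidene carbene and two chloride ligands. C3 carries a methyl group, and C5 carries a methylene arm to a pyrimidine ring with hydroxyl groups and an amino link to an indane. Ru6, C3, C4 and C5 make up a four-membered ring in the final form. The energies and geometries rest on OrbMol v2, a neural network potential; OrbMol v2 approximates ωB97M-V/def2-TZVPD; a small network taught at this level on similar steps corrected geometries and energies alike. All three points were computed with paired spins, as a singlet.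

The forecaster had the structures, the type of step, the method and a remark on the start, and no number. The forecaster began from the metal, an alkylidene short of electrons with the alkene added, and judged C3 electrophilic and C4, the unsubstituted alkene end, well placed to attack it. The strong donor carbene, it reasoned, would stabilise the higher-valent metallacycle, and the chlorides could shift at little cost, which pointed to a shallow, almost thermoneutral rearrangement. It then weighed the substituents: the methyl group on C3 and the pyrimidinyl methyl arm on C5 put substitution on both carbons attached to the metal in the product, pressing both groups against the xylyl rings and the chlorides, and this was taken to raise the barrier a little and erode the product's stability. Against that, the forming bond used the unhindered C4, and xylyl rings demanded less than fully trimethylated aryl rings. The remote hydroxyl groups and the fused aryl amine were set aside, since any weak contacts with chloride were present on both sides of the step. The new carbon-carbon sigma bond and the strong metal-carbon bonds were thought roughly to offset ring strain and the lost metal-carbon double bond, leaving the step slightly downhill, with an early saddle point and C3-C4 still long.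

How far does the ring closure climb? Gas-phase electronic energy is meant, measured from the starting minimum. The computation returns an activation barrier of 1.1 kcal/mol. The barrier rests on one starting conformer. For the barrier the guess was 7.0 kcal/mol, 5.9 kcal/mol too high. The step ends 5.0 kcal/mol below its start. The guess for the end minus the start, -1.5 kcal/mol, lay 3.5 kcal/mol too high. One barrier of the step, forward or back, lies near the method's error. Zero-point energy is left out of the electronic energies.

The geometry completes the account. C3-C4 is 2.19 Å at the top of the barrier and 1.58 Å in the final form. On C3-C4 in the transition state the forecaster named 2.13 Å, which is 0.06 Å too short. C5-C4 is 1.36 Å in the starting form, 1.40 Å at the top of the barrier and 1.59 Å in the final form. Ru6-C5 passes from 2.15 Å at the top of the barrier to 1.94 Å in the final form. Ru6-C3 is 1.84 Å at the top of the barrier, against 1.82 Å in the starting form and 1.96 Å in the final form. In the starting form the angle C3-Ru6-C5 is 108°, at the top of the barrier 99°, in the final form 89°. The angle Cl1-Ru6-Cl2 reads 178° at the top of the barrier, against 176° in the starting form and 179° in the final form. Ru6-C4 moves from 2.30 Å at the top of the barrier to 2.20 Å in the final form, and at the end C4 touches Ru6, though the drawing shows no bond.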